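`C[C:3]1=[C:4](Oc2ccccc2)[CH2:7]O[CH2:6]1>>C[c:3]1[c:4](Oc2ccccc2)[cH:7]o[cH:6]1.[H][H]`

`C[Si](C)(C)O[C:4]1=[C:3](C)[CH2:6]O[CH2:7]1>>C[Si](C)(C)O[c:4]1[c:3](C)[cH:6]o[cH:7]1.[H][H]`

As drawn, from left to right, either reaction is a loss of dihydrogen from a five-membered ring (a 1,4-elimination across the ring).

The ring is the same in the phenoxy member and the trimethylsiloxy member: a dihydrofuran of five atoms, in which the ring oxygen is flanked by the methylene carbons C6 and C7, and C3 and C4 share the double bond. C3 carries a methyl group in both. The ring gives up two hydrogens, one from each methylene carbon. The H7-C7 and C6-H6 bonds break, and the H7-H6 bond forms. Inside the ring, C7-C4 rises to a double bond, C3-C6 rises to a double bond, and C4-C3 drops to a single bond.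

The one change between the members is the group on C4. In the phenoxy member it is an oxygen bearing a phenyl ring; in the trimethylsiloxy member it is an oxygen bearing a silicon with three methyl groups. C4 holds no reacting hydrogen. It is bonded directly to C7, the carbon that gives up H7, and it stands one atom away from C6, with C3 between them. The products are dihydrogen and a furan that keeps the methyl group on C3 and the member's own group on C4.

Each structure is the one optimised at B3LYP-D3(BJ)/def2-SVP, whatever the level of its energy; both members' barriers are counted from the reactant at its lowest located minimum; no lower barrier is named where the two lie within 1.0 kcal/mol; the numbers compared are electronic energies in the gas phase.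

The phenoxy member's barrier stands at 51.6 kcal/mol and the trimethylsiloxy member's at 53.0 kcal/mol at B3LYP-D3(BJ)/def2-SVP; between the two lies a gap of 1.4 kcal/mol, the phenoxy member being the lower.

At B3LYP-D3(BJ)/def2-TZVP, the phenoxy member has a barrier of 53.4 kcal/mol and the trimethylsiloxy member one of 54.7 kcal/mol; between the two lies a gap of 1.3 kcal/mol, the phenoxy member being the lower.

Between B3LYP-D3(BJ)/def2-SVP and B3LYP-D3(BJ)/def2-TZVP the two barriers move by +1.8 kcal/mol (the phenoxy member) and +1.7 kcal/mol (the trimethylsiloxy member): the gap (the trimethylsiloxy member's barrier less the phenoxy member's) goes from +1.4 kcal/mol to +1.3 kcal/mol and so moves by 0.1 kcal/mol.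

With 213 pairs of 178 reactions of this class counted, a gap moves by 0.1 kcal/mol in the median where a barrier moves by 0.9 kcal/mol (sizes alone), and by 0.2 kcal/mol or less in eight pairs of ten; 60 of the pairs have a gap that is called at B3LYP-D3(BJ)/def2-SVP: at B3LYP-D3(BJ)/def2-TZVP the order is kept in 56 of these, turned round in none and too close to call in 4; this pair is one of those counted.

For a further pair of this class, the estimate of the gap at B3LYP-D3(BJ)/def2-TZVP is the gap at B3LYP-D3(BJ)/def2-SVP, to within 0.2 kcal/mol in eight cases of ten; a single barrier is another matter: its median move, 0.9 kcal/mol, is at least twice the gap's, 0.1 kcal/mol; how true either level is lies outside these numbers.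

Worked on this pair: a move of 0.1 kcal/mol, within the allowance of 0.2 kcal/mol; and the order stands: the lower barrier is the phenoxy member's at B3LYP-D3(BJ)/def2-SVP and at B3LYP-D3(BJ)/def2-TZVP.

How often such an estimate holds was counted on some computed cases of the class; for further cases it may hold less often.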